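The case concerns two small molecules, and the groups at the reacting atoms can be read directly from the drawings. In methanol, `[CH3:8][OH:5]`, the carbon C8 carries three hydrogens, among them H8, and is joined to the oxygen O5, which carries the hydroxyl hydrogen H5. In the partner, `C=[C:6](C)[N:7](N)N`, the carbon C6 is doubly bonded to a terminal methylene group and also bears a methyl group and the nitrogen N7. That nitrogen carries two amino groups, so three nitrogens sit together at one end of this molecule. The reaction as drawn is `[OH:5][CH3:8].C=[C:6](C)[N:7](N)N>>[O:5]=[CH2:8].N[NH:7]N.C=[CH:6]C`.

The drawing fixes what has to change. H8 leaves C8 for C6, and H5 leaves O5 for N7. Two new bonds to hydrogen thus arise: H8-C6 forms and H5-N7 forms. Three bonds are lost: C8-H8, O5-H5 and N7-C6 all break. C8-O5 rises to a double bond, which gives formaldehyde, while the partner comes apart into propene and triazane. In the transition state the reacting atoms form a ring of six atoms. Read around the ring, these are C8, H8, C6, N7, H5 and O5.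

What should one expect from these structures alone? The forecaster reasoned that the two amino groups on N7 would make it a good proton acceptor. It reasoned that protonation would make N7 a much better leaving group and would remove the lone-pair donation into C6. The forecaster therefore expected H5 to arrive at N7 ahead of the cleavage of N7-C6. The forecaster reasoned that the height of the barrier would come from breaking a carbon-hydrogen bond of the alcohol and from landing a hydride on a carbon it thought electron-rich. The forecaster expected a central transition state because it assumed that bonds in such cyclic transfers would stand midway between made and broken. It expected the path to run in one stage despite the uneven timing, with no hidden intermediate.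

The discussion now turns to the path itself, from the reactant end onward. The level is B3LYP-D3(BJ)/def2-SVP in the gas phase and the energies are given in electronic energy, unless something else is named; a barrier is counted from the complex of the two partners. By bond order is meant the Wiberg bond order in the IAO basis, by charge the IAO charge.

Where do H8 and H5 stand on the way up, and what of N7-C6? 26% into the stretch of the path in which the bonds change, the electronic energy at B3LYP-D3(BJ)/def2-SVP in the gas phase stands at 52.4 kcal/mol above the complex of the two partners; H8-C6 is 1.61 Å long (bond order 0.18), H5-N7 is 1.29 Å long (0.42), C8-H8 is 1.19 Å long (0.74), O5-H5 is 1.25 Å long (0.47), N7-C6 is 1.53 Å long (0.91).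

The next place to look is the saddle point. The transition state comes at 39% of the stretch of the path in which the bonds change. The saddle point carries a barrier in electronic energy above the complex of the two partners at B3LYP-D3(BJ)/def2-SVP in the gas phase that comes to 65.9 kcal/mol. Beside it stands a barrier in electronic energy above the complex of the two partners at ωB97M-V/def2-TZVP//B3LYP-D3(BJ)/def2-SVP in the gas phase that comes to 73.2 kcal/mol. Concerning the height, the blind forecast of 38.0 kcal/mol for the barrier in electronic energy above the complex of the two partners at B3LYP-D3(BJ)/def2-SVP in the gas phase came out 27.9 kcal/mol too low. For the standing of the saddle point among the bond changes, the blind forecast that the transition state would be central does not hold: judged by how far the bond changes have come, the transition state is late.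

What of the carbon-nitrogen bond at that point? At the transition state, N7-C6 is less advanced than H5-N7, and at the transition state, N7-C6 is less advanced than O5-H5. At the transition state, C8-H8 is further along than N7-C6, and at the transition state, H8-C6 is further along than N7-C6. The two bonds that carry H5 can be compared directly: O5-H5 and H5-N7 are about equally far along at the transition state.

Do the bonds change together or one after the other? Along the path O5-H5 and H5-N7 change together. In detail, O5-H5 reaches half of its change at 28% of the stretch of the path in which the bonds change, and H5-N7 reaches half of its change at 28% of that stretch. On the carbon side, C8-H8 reaches half of its change at 34% of that stretch, and H8-C6 reaches half of its change at 35% of that stretch. The remaining bond is the carbon-nitrogen bond: N7-C6 reaches half of its change at 66% of that stretch. On the sequence of the bonds at N7, the blind forecast that H5-N7 would change before N7-C6 along the path holds: along the path H5-N7 changes before N7-C6. The forecast that the path would run in one stage holds: the path runs in one stage.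

Past the saddle point, the bond to watch is N7-C6, which the drawing shows as breaking. 98% into the stretch of the path in which the bonds change, the electronic energy at B3LYP-D3(BJ)/def2-SVP in the gas phase stands at 40.0 kcal/mol above the complex of the two partners; H8-C6 is 1.09 Å long (bond order 0.92), H5-N7 is 1.02 Å long (0.86), C8-H8 is 2.11 Å long (0.02), O5-H5 is 1.90 Å long (0.04), N7-C6 is 2.15 Å long (0.19).

At 98% of that stretch the path is not yet at its end: the energy there lies 20.1 kcal/mol above the minimum at the product end of the path. The calculation gives a 19.9 kcal/mol reaction energy in electronic energy between the minima at the two ends of the path at B3LYP-D3(BJ)/def2-SVP in the gas phase.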